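`C[C:9]1=[CH:1]C[CH:5]=[CH:2]1.O=C[C:7](Br)=[CH2:3]`

On seeing the two structures, the forecaster thought of a cycloaddition in which a five-membered cyclic diene would add across the carbon-carbon double bond of a bromo-substituted enal. The drawn structures fix the bookkeeping. The diene carbons are C1, C9, C2 and C5, with the methyl group on C9. The alkene of the other molecule runs from the unsubstituted methylene carbon C3 to C7, and C7 bears both the bromine and the aldehyde group. C1-C3 forms and C5-C7 forms. C9-C2 rises to a double bond. C1-C9, C2-C5 and C3-C7 each drop to a single bond. The product is a bicyclic skeleton, `C[C:9]1=[CH:2][C@@H:5]2C[C@H:1]1[CH2:3][C@@:7]2(Br)C=O`.

The forecaster reasoned that the aldehyde group and the bromine would both draw electron density out of the alkene, and that the barrier should therefore sit on the low side for a cycloaddition of a reactive cyclic diene. The forecaster argued that the methyl group on C9 would act as a weak donor and would sharpen the nucleophilic character of the neighbouring terminus C1. It reasoned that C3 would be the electrophilic end of the enal. The forecaster concluded that these two atoms would pair and that their bond should be the more developed of the two new bonds at the saddle point. The other new bond was expected to be the longer one, since the forecaster thought that a carbon carrying two substituents would bond reluctantly and that the aldehyde group would tend to stay conjugated. With bond formation incomplete at both ends, the forecaster judged that the transition state would lie early on the path.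

For the naming that follows, partner A is `C[C:9]1=[CH:1]C[CH:5]=[CH:2]1`, which bears C1, C2, C5 and C9, and partner B is `[CH2:3]=[C:7](Br)C=O`, which bears C3 and C7. The optimised saddle point is a ring of six reacting atoms in the exo arrangement with the enal s-cis, and it shows a single imaginary frequency of 446i cm-1. The geometry question begins with the bond from the methyl-flanked terminus to the methylene carbon, where the calculation finds C1-C3 at 2.00 Å at the transition state. On that distance, the forecast of 2.12 Å for C1-C3 is 0.12 Å longer than the calculated value and counts as a hit. At the other terminus the optimised structure has C5-C7 at 2.79 Å. The forecast of 2.58 Å for C5-C7 is 0.21 Å shorter than the calculated value. The motion along the reaction coordinate can be divided between the two contacts: of the stretching of the two forming bonds in the imaginary mode, C1-C3 makes up 92%.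

How far the electronic reorganisation has come is a separate question from the distances, and it needs a convention: charges are IAO charges and bond orders are Wiberg bond orders in the IAO basis, at B3LYP-D3(BJ)/def2-SVP. Within it, C1-C3 has made 49% of its change in bond order at the transition state, while C5-C7 has made 14% of its change in bond order. The bonds of the diene that change their order stand at a C1-C9 bond order of 1.35, a C9-C2 bond order of 1.32 and a C2-C5 bond order of 1.57. The alkene of partner B retains a C3-C7 bond order of 1.40. For the pair of new bonds, the two forming bonds have made 32% of their change in bond order on average. Regarding the position of the saddle point on the path, the blind forecast that the transition state would be early holds: this is an early transition state.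

The flow of charge between the molecules can be set beside the frontier orbitals. In the orbital energies, the gap from the HOMO of partner A to the LUMO of partner B at B3LYP-D3(BJ)/def2-SVP, 3.5 eV, is smaller than the gap from the HOMO of partner B to the LUMO of partner A at B3LYP-D3(BJ)/def2-SVP, 7.1 eV. In the charges, partner A has given up 0.24 e of charge at the transition state.

The energies come after the geometry, and their convention is this: unless something else is named, an energy here is an enthalpy at ωB97M-V/def2-TZVP on geometries from B3LYP-D3(BJ)/def2-SVP in the gas phase, and a barrier is counted from the separated molecules. A decomposition is available in electronic energy only. It assigns 12.0 kcal/mol of electronic energy to distort partner A into its transition-state shape at B3LYP-D3(BJ)/def2-SVP in the gas phase. The second molecule needs 10.2 kcal/mol of electronic energy to distort partner B into its transition-state shape at B3LYP-D3(BJ)/def2-SVP in the gas phase. Against these two costs stands an electronic interaction energy of -20.5 kcal/mol between the two distorted partners at the transition state at B3LYP-D3(BJ)/def2-SVP in the gas phase. The corresponding height of the saddle point is a barrier of 1.8 kcal/mol in electronic energy above the separated molecules at B3LYP-D3(BJ)/def2-SVP in the gas phase. The cycloaddition as a whole has a reaction energy of -29.2 kcal/mol in enthalpy between the separate, relaxed molecules of the two sides at ωB97M-V/def2-TZVP//B3LYP-D3(BJ)/def2-SVP in the gas phase. What remains is the enthalpy of activation, and here the saddle point stands at a barrier of 10.7 kcal/mol in enthalpy above the separated molecules at ωB97M-V/def2-TZVP//B3LYP-D3(BJ)/def2-SVP in the gas phase. As to that height, the blind forecast of 15.5 kcal/mol for the barrier in enthalpy above the separated molecules at ωB97M-V/def2-TZVP//B3LYP-D3(BJ)/def2-SVP in the gas phase lies 4.8 kcal/mol over the calculated value.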